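`C/[CH:9]=[CH:3]\OC(F)(F)F.N#Cc1ccc([C:8](=[O:6])[O:4][OH:2])cc1>>C[C@@H:9]1[C@H:3](OC(F)(F)F)[O:2]1.N#Cc1ccc([C:8]([OH:6])=[O:4])cc1`

`C/[CH:9]=[CH:3]\OC(F)(F)F.Clc1ccc([C:8](=[O:6])[O:4][OH:2])cc1>>C[C@H:9]1[C@@H:3](OC(F)(F)F)[O:2]1.Clc1ccc([C:8]([OH:6])=[O:4])cc1`

Each of the two reactions drawn here, read from left to right, is an epoxidation of an alkene by a peracid (the Prilezhaev reaction).

The single change between the two structures is the substituent on the aromatic ring attached to C8 of the peracid: the 4-cyanophenyl member has a cyano group on that ring, the 4-chlorophenyl member a chlorine atom. This substituent stands para to the ring carbon bonded to C8, so it sits neither on a reacting atom nor next to one. In both members the alkene is `C/[CH:9]=[CH:3]\OC(F)(F)F`, with the double bond C9-C3, a methyl group on C9 and a trifluoromethoxy group on C3. The peracid is `N#Cc1ccc([C:8](=[O:6])[O:4][OH:2])cc1` in the 4-cyanophenyl member and `[O:6]=[C:8]([O:4][OH:2])c1ccc(Cl)cc1` in the 4-chlorophenyl member. In each, C8 carries the carbonyl oxygen O6 and the peroxy oxygen O4, and O4 is joined to O2, which bears H2. The bonds that change are the same in both reactions. C9-O2 and C3-O2 form, H2-O6 forms, and O2-O4 and O2-H2 break. C9-C3 drops to a single bond, C8-O6 drops to a single bond, and O4-C8 rises to a double bond. One product is an epoxide, a three-membered ring of C9, C3 and O2 that keeps the methyl group on C9 and the trifluoromethoxy group on C3; it is drawn with opposite configurations at C9 and C3 in the two members, but these are mirror images, and each reaction gives both. The other product is the carboxylic acid with the former H2 on O6, `N#Cc1ccc(C(=O)O)cc1` in the 4-cyanophenyl member and `O=C(O)c1ccc(Cl)cc1` in the 4-chlorophenyl member.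

The two barriers have the same kind of zero: the separated molecules; two barriers that lie 1.0 kcal/mol or less apart count as too close to call; the geometries come from B3LYP-D3(BJ)/def2-SVP for both levels; the barriers are given in electronic energy, in the gas phase. At B3LYP-D3(BJ)/def2-SVP the barrier is 10.2 kcal/mol for the 4-cyanophenyl member and 11.8 kcal/mol for the 4-chlorophenyl member, a gap of 1.6 kcal/mol with the 4-cyanophenyl member as the lower. The barriers at B3LYP-D3(BJ)/def2-TZVP are 12.8 kcal/mol for the 4-cyanophenyl member and 13.4 kcal/mol for the 4-chlorophenyl member, a gap of 0.6 kcal/mol: too close to call. The 4-cyanophenyl member's barrier moves by +2.6 kcal/mol from B3LYP-D3(BJ)/def2-SVP to B3LYP-D3(BJ)/def2-TZVP, the 4-chlorophenyl member's by +1.6 kcal/mol; the 4-chlorophenyl member's barrier less the 4-cyanophenyl member's makes a gap of +1.6 kcal/mol before the change and of +0.6 kcal/mol after, a move of 1.0 kcal/mol. With 551 pairs of 404 reactions of this class counted, by size, the median move is 1.8 kcal/mol for a barrier and 0.5 kcal/mol for a gap, and eight gaps of ten move by 1.0 kcal/mol or less; counted over the 390 pairs whose gap is called at B3LYP-D3(BJ)/def2-SVP: the same order at B3LYP-D3(BJ)/def2-TZVP in 355, the other order in none, too close to call in 35; this pair is one of those counted. If a further pair of this class is in question, the gap at B3LYP-D3(BJ)/def2-TZVP is usually found within 1.0 kcal/mol of the gap at B3LYP-D3(BJ)/def2-SVP; a barrier by itself moves by 1.8 kcal/mol in the median, at least twice as far as a gap (0.5 kcal/mol); how true either level is lies outside these numbers. This pair's own move of the gap, 1.0 kcal/mol, lies within the 1.0 kcal/mol that covers eight cases of ten; the pair's order, called at B3LYP-D3(BJ)/def2-SVP, comes too close to call at B3LYP-D3(BJ)/def2-TZVP.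

How often such an estimate holds was counted on some computed cases of the class; for further cases it may hold less often.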